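The step is drawn like this: `C[N+:7](=[CH2:4])[CH-:1]/[C:10](C)=[C:5](/c1ccoc1)[CH3:6]>>C[N:7]([CH3:4])/[CH:1]=[C:10](/C)[C:5](c1ccoc1)=[CH2:6]`. N7 carries a methyl group, the methylene end C4 and the carbon C1; it bears the positive formal charge and C1 bears the negative one. C1 is joined to C10, which holds a methyl group of its own and a double bond to C5. C5 carries a furan ring and the methyl carbon C6, and H6 is one of the hydrogens on C6.

The step drawn here, read from left to right, is a [1,6] shift of hydrogen from a methyl group, cis to the dipole on the far carbon of the vinyl group, to the methylene end of a vinyl azomethine ylide, giving an N-methyl-1-aminodiene.

Which bonds have to change? H6-C6 breaks and H6-C4 forms. The drawing asks for more than that. C6-C5 rises to a double bond, and so does C10-C1. C5-C10 drops to a single bond, and N7-C4 does too. The product shows no formal charges on N7 and C1.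

How long are the two bonds to H6 at the saddle point? The starting structure has an H6-C6 distance of 1.12 Å at the reactant end of the path. The optimised saddle point has H6-C4 at 1.50 Å and H6-C6 at 1.28 Å at the transition state. The product end of the path carries an H6-C4 distance of 1.11 Å at the product end of the path.

How far has each of these two bonds come? Charges are IAO charges and bond orders are Wiberg bond orders in the IAO basis, at B3LYP-D3(BJ)/def2-SVP. H6 has an H6-C4 bond order of 0.36 at the transition state and an H6-C6 bond order of 0.57. In terms of progress, H6-C4 stands at 34% of its change in bond order, and H6-C6 stands at 36% of its change in bond order. H6-C6 and H6-C4 are about equally far along at the transition state.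

What of the four bonds in the chain? For the pair that ends up double, the calculation has a C6-C5 bond order of 1.26 at the transition state and a C10-C1 bond order of 1.41. The pair that ends up single shows a C5-C10 bond order of 1.37 and an N7-C4 bond order of 1.22.

Where, then, does this structure lie between the two ends? Across the two bonds to H6, the two forming and breaking bonds have made 35% of their change in bond order on average, and the saddle point is early.

Does the moving hydrogen change its charge on the way there? H6 carries 0.13 e on H6 at the reactant end of the path and 0.13 e on H6 at the transition state.

What motion does the saddle point describe? The structure has a single imaginary frequency of 909i cm-1, and in that motion H6-C4 makes up 57% of the stretching of the two forming and breaking bonds in the imaginary mode. Does anything stand between the two ends of the path? Here the path runs in one stage.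

How high is the climb, and where does the step end? For the energies, here the level is ωB97M-V/def2-TZVP//B3LYP-D3(BJ)/def2-SVP in the gas phase, energies are told in electronic energy and a barrier is measured from the minimum at the reactant end of the path, save where something else is named. The calculation puts the step at a 6.3 kcal/mol barrier at ωB97M-V/def2-TZVP//B3LYP-D3(BJ)/def2-SVP in the gas phase, in electronic energy, above the minimum at the reactant end of the path. The path closes with a -26.3 kcal/mol reaction energy at ωB97M-V/def2-TZVP//B3LYP-D3(BJ)/def2-SVP in the gas phase, in electronic energy, between the minima at the two ends of the path.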